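For the step `C(=O)(c1cc(c(C(C)C)c(OC[CH:5]=[CH2:2])[c:3]1)O)Nc1c2sscc-2n(c1=O)-c1c(OC)cc(OC)cc1>>c1c(OC)c(ccc1OC)-n1c2cssc-2c(c1=O)NC(=O)c1cc(O)c(C(C)C)c2OC[C@@H:5]([c:3]12)[CH2:2]`, which bonds change at the reacting atoms, how long are they at the transition state, and how high does the barrier lie?

One bond has to form, C5-C3, and none has to break. The C2-C5 double bond of the allyl group falls to a single bond. What happens here is an attack of an aryl radical on an allyl group that closes a five-membered ring.

In the reactant, C3 is the ring carbon that bears the radical, and it carries no hydrogen. It stands between the ring carbon with the amide group and the ring carbon with the allyl ether oxygen. That oxygen is joined through a methylene group to C5, the inner carbon of the double bond, and C2 is the terminal methylene carbon. In the product, C5 is a member of the new ring, and C2 is a methylene group outside that ring and bears the radical.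

How close are C3 and C5 in the transition state, and how long is C2-C5 there? The optimised structure has C5-C3 of length 2.30 Å in the transition state, with C2-C5 measuring 1.35 Å at the saddle. For comparison, the computation returns C2-C5 of length 1.33 Å at the path's reactant end. On the other side of the step lie C5-C3 measuring 1.53 Å at the path's product end and C2-C5 measuring 1.48 Å at the end of the path.

How high does the barrier lie, and where does the step finish? For the energies, the zero is the reactant-side minimum, in gas-phase free energy (low modes treated after Grimme, 1 atm and 298 K). The geometries and energies were produced by the neural network potential OrbMol v2. The climb comes out as a barrier of 2.4 kcal/mol. The step comes with a reaction energy of -32.0 kcal/mol between the two end minima. The path began from a single initial conformer. The potential stands in for ωB97M-V in def2-TZVPD.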